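Read the drawing first: `C=CC[N+:1](=[CH2:4])[O-:6].N#C[C:5](C#N)=[CH2:2]>>C=CC[N:1]1[CH2:4][CH2:2][C:5](C#N)(C#N)[O:6]1`. N1 carries an allyl group, is double-bonded to the methylene end C4, and bears the negatively charged O6. In the partner, C2 is a bare methylene end, while C5 carries two cyano groups.

The step drawn here, read from left to right, is a 1,3-dipolar cycloaddition of a nitrone to an alkene.

Which bonds change as drawn? C4-C2 forms and O6-C5 forms. C4-N1 and C2-C5 each drop to a single bond. The product holds a ring of five atoms: N1, C4, C2, C5 and O6.

What might one foresee from these structures alone? The forecaster reasoned that the two cyano groups strongly lower the empty orbital of the alkene. It expected a small orbital gap to the nitrone and, for that reason, a low barrier. The forecaster reasoned that two sigma bonds replace the carbon-carbon pi bond and the carbon-nitrogen pi bond of the nitrone. It expected that exchange to release energy, tempered by the lost conjugation of the alkene and by the weak nitrogen-oxygen link in the ring.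

How high is the barrier, then? What follows is electronic energy at ωB97M-V/def2-TZVP on geometries from B3LYP-D3(BJ)/def2-SVP in the gas phase wherever nothing else is named, with each barrier counted from the separated molecules. The calculation finds a 4.0 kcal/mol barrier in electronic energy above the separated molecules at ωB97M-V/def2-TZVP//B3LYP-D3(BJ)/def2-SVP in the gas phase. The blind forecast of 7.0 kcal/mol for the barrier in electronic energy above the separated molecules at ωB97M-V/def2-TZVP//B3LYP-D3(BJ)/def2-SVP in the gas phase came out 3.0 kcal/mol too high.

Does that figure stay put from one kind of energy to the next? The first correction gives a 5.5 kcal/mol barrier in electronic energy with zero-point energy above the separated molecules at ωB97M-V/def2-TZVP//B3LYP-D3(BJ)/def2-SVP in the gas phase. Next comes a 5.0 kcal/mol barrier in enthalpy above the separated molecules at ωB97M-V/def2-TZVP//B3LYP-D3(BJ)/def2-SVP in the gas phase. The step after that brings a 17.6 kcal/mol barrier in free energy (harmonic, 1 atm) above the separated molecules at ωB97M-V/def2-TZVP//B3LYP-D3(BJ)/def2-SVP in the gas phase. A change in the handling of the low modes gives an 18.4 kcal/mol barrier in free energy (low modes after Grimme, 1 atm) above the separated molecules at ωB97M-V/def2-TZVP//B3LYP-D3(BJ)/def2-SVP in the gas phase.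

One choice remains. A standard state for dissolved molecules names a fixed concentration at which the free energy of each one is counted, in place of a fixed gas pressure. On that footing the calculation arrives at a 16.5 kcal/mol barrier in free energy (low modes after Grimme, 1 M) above the separated molecules at ωB97M-V/def2-TZVP//B3LYP-D3(BJ)/def2-SVP in the gas phase. The harmonic counterpart is a 15.7 kcal/mol barrier in free energy (harmonic, 1 M) above the separated molecules at ωB97M-V/def2-TZVP//B3LYP-D3(BJ)/def2-SVP in the gas phase.

Where does the step lead? It ends with a reaction energy of -24.2 kcal/mol in electronic energy between the minima at the two ends of the path at ωB97M-V/def2-TZVP//B3LYP-D3(BJ)/def2-SVP in the gas phase. The same two ends also carry a reaction energy of -15.9 kcal/mol in electronic energy between the minima at the two ends of the path at B3LYP-D3(BJ)/def2-SVP in the gas phase. One more comparison of the two sides brings a reaction energy of -30.3 kcal/mol in electronic energy between the separate, relaxed molecules of the two sides at ωB97M-V/def2-TZVP//B3LYP-D3(BJ)/def2-SVP in the gas phase. The blind forecast of -31.0 kcal/mol for the reaction energy in electronic energy between the separate, relaxed molecules of the two sides at ωB97M-V/def2-TZVP//B3LYP-D3(BJ)/def2-SVP in the gas phase came out 0.7 kcal/mol too low, which counts as a hit.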